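`CC(C)/[CH:6]=[S+:5]/[O-:3].C/[CH:8]=[CH:2]/OC(F)(F)F`

An isopropyl group and one hydrogen sit on C6, a methyl group and one hydrogen on C8, and a trifluoromethoxy group and one hydrogen on C2, in the reaction as drawn: `CC(C)/[CH:6]=[S+:5]/[O-:3].C/[CH:8]=[CH:2]/OC(F)(F)F>>CC(C)[C@H:6]1[S:5][O:3][C@@H:2](OC(F)(F)F)[C@@H:8]1C`. The step drawn here, read from left to right, is a 1,3-dipolar cycloaddition of a sulfine (a thiocarbonyl oxide) to an alkene. This sulfine has two forms, and this step starts from the one with the larger group on carbon across from the oxygen; its barrier and reaction energy count from that form alone.

What are the two molecules? In the sulfine, C6 is double-bonded to S5, S5 carries the formal positive charge, and O3, bonded to S5, carries the formal negative charge. Its partner is an alkene with its double bond between C8 and C2, drawn with the methyl and trifluoromethoxy groups trans.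

Which bonds change? Two bonds form: C6-C8 and O3-C2. C6-S5 drops to a single bond, and C8-C2 drops to a single bond.

What is the product? It is a neutral ring of five atoms, in the drawn sequence C6, S5, O3, C2, C8, with C6, C2 and C8 drawn as stereocentres.

What shape is given for the saddle point? There the reacting atoms form a ring of five atoms, and the transition state is exo, with methyl as the reference group.

The level is B3LYP-D3(BJ)/def2-SVP throughout, and the kind of energy is electronic; the zero of every barrier is the separated molecules; the geometries are those optimised in the gas phase, and a solvent model enters by single-point energies on them. This step's barrier is 7.6 kcal/mol in the gas phase and 8.7 kcal/mol in a conductor-like polarizable continuum model of toluene; the shift with the change of medium is +1.1 kcal/mol. Taking the 492 counted steps of the class together, a median shift of +1.3 kcal/mol is found, and a span of +0.7 kcal/mol to +1.9 kcal/mol for eight of ten; this step is one of the counted; it lies within that span. With a further step of the class in view, the barrier in the conductor-like model of toluene is estimated as the one in the gas phase plus 1.3 kcal/mol; that estimate has a margin of 0.6 kcal/mol, the span's greatest distance from the median; no error of a continuum model is in that margin, only the spread of the shift. For the step at hand, 7.6 kcal/mol plus 1.3 kcal/mol gives 8.9 kcal/mol, while the conductor-like model of toluene gives 8.7 kcal/mol, so that 0.2 kcal/mol lies between the two, inside the margin; with nothing added the gap would be 1.1 kcal/mol. A basis as small as def2-SVP describes oxidised sulfur poorly. On the same geometries the more reliable ωB97M-V/def2-TZVP gives this step a gas-phase barrier of 19.0 kcal/mol.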